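As drawn, the step is `N#Cc1ccc([N:2]=[N+:5]=[N-:1])cc1.COC(=O)C[C:8]#[CH:6]>>COC(=O)C[c:8]1[n:1][n:5][n:2](-c2ccc(C#N)cc2)[cH:6]1`. On the azide, N2 carries a benzene ring with a cyano group para to it, N1 is the bare terminal nitrogen, and N5 stands between them. On the alkyne, C6 is the terminal carbon and bears a hydrogen, while C8 bears a methylene group that leads on to the methyl ester. The new bonds are N2-C6 and N1-C8. The product carries a five-membered ring of three nitrogens and two carbons, with the aryl group on N2, a hydrogen on C6 and the ester arm on C8. The step drawn here, read from left to right, is a 1,3-dipolar cycloaddition of an azide to an alkyne.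

Reading a barrier in a paper, I ask which level stands behind it. Here the saddle point and the minima on both sides were optimised once, at B3LYP-D3(BJ)/def2-SVP, and every other level is a single point on those geometries. How high is the barrier for this pair of partners? How far does the number shift from one level to the next, and in which direction? Unless something else is named, an energy here is an electronic energy at B3LYP-D3(BJ)/def2-SVP in the gas phase and a barrier is counted from the separated molecules.

Start with a close relative of the geometry's own level. From B3LYP-D3(BJ)/def2-SVP to B3LYP/def2-SVP//B3LYP-D3(BJ)/def2-SVP the barrier, counted from the separated molecules, rises by 5.9 kcal/mol; both barriers are in electronic energy in the gas phase. A change of basis set comes next: from B3LYP-D3(BJ)/def2-SVP to B3LYP-D3(BJ)/6-31G(d)//B3LYP-D3(BJ)/def2-SVP the barrier, counted from the separated molecules, falls by 1.4 kcal/mol; both barriers are in electronic energy in the gas phase. Two further levels belong to one family. From B3LYP-D3(BJ)/def2-SVP to M06-2X/6-311+G(d,p)//B3LYP-D3(BJ)/def2-SVP the barrier, counted from the separated molecules, rises by 6.5 kcal/mol; both barriers are in electronic energy in the gas phase. On the second member of that pair, from B3LYP-D3(BJ)/def2-SVP to M06-2X/6-31G(d)//B3LYP-D3(BJ)/def2-SVP the barrier, counted from the separated molecules, rises by 4.6 kcal/mol; both barriers are in electronic energy in the gas phase. The remaining level keeps the basis set of the geometry's own level: from B3LYP-D3(BJ)/def2-SVP to PBE0-D3(BJ)/def2-SVP//B3LYP-D3(BJ)/def2-SVP the barrier, counted from the separated molecules, moves by 0.1 kcal/mol: the two values count as about the same; both barriers are in electronic energy in the gas phase.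

How high, then, is the barrier itself? Level by level, the barrier in electronic energy above the separated molecules in the gas phase, always with the saddle point and the minima on both sides as optimised at B3LYP-D3(BJ)/def2-SVP, comes to 13.5 kcal/mol at B3LYP-D3(BJ)/def2-SVP, 19.4 kcal/mol at B3LYP/def2-SVP, 12.1 kcal/mol at B3LYP-D3(BJ)/6-31G(d), 20.0 kcal/mol at M06-2X/6-311+G(d,p), 18.1 kcal/mol at M06-2X/6-31G(d) and 13.6 kcal/mol at PBE0-D3(BJ)/def2-SVP.

Now the whole step, from the azide and the alkyne to the ring product. What does each level say about that? The geometry's own level assigns the step a -74.1 kcal/mol reaction energy between the separate, relaxed molecules of the two sides, in electronic energy at B3LYP-D3(BJ)/def2-SVP in the gas phase. Next stand a -68.1 kcal/mol reaction energy between the separate, relaxed molecules of the two sides, in electronic energy at B3LYP/def2-SVP//B3LYP-D3(BJ)/def2-SVP in the gas phase and a -75.9 kcal/mol reaction energy between the separate, relaxed molecules of the two sides, in electronic energy at B3LYP-D3(BJ)/6-31G(d)//B3LYP-D3(BJ)/def2-SVP in the gas phase. Then come a -73.1 kcal/mol reaction energy between the separate, relaxed molecules of the two sides, in electronic energy at M06-2X/6-311+G(d,p)//B3LYP-D3(BJ)/def2-SVP in the gas phase and a -79.2 kcal/mol reaction energy between the separate, relaxed molecules of the two sides, in electronic energy at M06-2X/6-31G(d)//B3LYP-D3(BJ)/def2-SVP in the gas phase. The remaining level gives a -83.3 kcal/mol reaction energy between the separate, relaxed molecules of the two sides, in electronic energy at PBE0-D3(BJ)/def2-SVP//B3LYP-D3(BJ)/def2-SVP in the gas phase.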